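Which bonds change in `Fc1cccc([C:3]([CH:5]=[C:4]=[O:6])=[O:1])c1.C[C:9]#[C:8]C>>C[c:9]1[o:1][c:3](-c2cccc(F)c2)[cH:5][c:4](=[O:6])[c:8]1C`, what barrier do two kinds of calculation give it on one set of geometries, and what allowance carries over to a next step of its class?

The step drawn here, read from left to right, is a [4+2] cycloaddition of an alpha-oxoketene with an alkyne to a 4H-pyran-4-one.

Two bonds have to be made, O1-C9 and C4-C8, and none has to be broken outright; the other changes are changes of bond order along the atoms in between. The oxoketene `[O:6]=[C:4]=[CH:5][C:3](=[O:1])c1cccc(F)c1` supplies a chain of four atoms: O1, C3, C5 and C4. O1 is the ketone oxygen, double-bonded to C3. C3 also bears a phenyl ring with a fluorine at a meta position. C5 bears one hydrogen and links C3 to C4. C4 is the central carbon of the ketene unit, double-bonded to both C5 and O6. The alkyne `C[C:9]#[C:8]C` supplies two atoms, C8 and C9, joined by a triple bond, and each of them carries one methyl group.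

The new bond O1-C9 joins the ketone oxygen to one alkyne carbon, and the new bond C4-C8 joins the ketene carbon to the other alkyne carbon. O1-C3 drops to a single bond. C5-C4 drops to a single bond. C3-C5 rises to a double bond. C9-C8 drops to a double bond. O6 takes no new bond and stays on C4.

What is new in `C[c:9]1[o:1][c:3](-c2cccc(F)c2)[cH:5][c:4](=[O:6])[c:8]1C` is a six-membered ring that holds one oxygen. O1 now links C3 and C9, and C4 is a ring ketone carbon that bears O6.

The geometries come from B3LYP-D3(BJ)/def2-SVP; the barriers, electronic energies in the gas phase, count from the separated molecules.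

13.1 kcal/mol at B3LYP-D3(BJ)/def2-SVP, 16.6 kcal/mol at B3LYP-D3(BJ)/def2-TZVP: this step's barrier moves by +3.5 kcal/mol between the two.

In its class, 47 steps computed alike, the same change comes to +3.4 kcal/mol in the median and to between +2.9 kcal/mol and +4.1 kcal/mol in eight of ten: this step lies inside that span.

In eight of ten or more of these steps the class's median, added to the barrier at B3LYP-D3(BJ)/def2-SVP, gave the barrier at B3LYP-D3(BJ)/def2-TZVP to within 0.7 kcal/mol: on a next step of the class computed alike allow for that much.

Held against this step: the sum, 16.5 kcal/mol, lies 0.1 kcal/mol from the barrier at B3LYP-D3(BJ)/def2-TZVP, 16.6 kcal/mol: inside the allowance.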